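`C/[N:2]=[C:9](\c1ccncc1)[O:7][C:5](C)=O`

Make N2-C5, break O7-C5: those are the two bonds to keep an eye on in `C/[N:2]=[C:9](\c1ccncc1)[O:7][C:5](C)=O>>C[N:2]([C:9](c1ccncc1)=[O:7])[C:5](C)=O`. The step drawn here, read from left to right, is a Mumm rearrangement.

One molecule in, one molecule out, and the two are isomers: no partner, no added reagent, no formal charge on either side. The left-hand structure is an isoimide. Its centre is C9, which carries three things: a double bond to N2, a single bond to O7, and a pyridine ring joined through the ring carbon opposite the ring nitrogen. N2 bears one methyl group besides C9. As drawn, that methyl and O7 stand on opposite sides of the double bond between N2 and C9, which puts the methyl on the same side as the pyridine ring. O7 links C9 to C5. C5 is the carbon of an acetyl group: it bears a methyl group and a doubly bonded oxygen that carries no label. N2 and O7 are both attached to C9, so the acetyl group passes between two atoms that share a neighbour.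

N2-C5 forms and O7-C5 breaks. C9-O7 rises to a double bond, and C9-N2 drops to a single bond. The pyridine ring, the two methyl groups and the unlabelled oxygen carry over unchanged. The right-hand structure is an imide: N2 now bears three carbons, its methyl, C5 and C9, and O7 is now the carbonyl oxygen of C9, bonded to that one atom.

Barriers from the reactant at its lowest located minimum, in electronic energy, in the gas phase, on geometries optimised at B3LYP-D3(BJ)/def2-SVP. The barrier of this step: 17.4 kcal/mol at B3LYP-D3(BJ)/def2-SVP; 17.7 kcal/mol at B3LYP-D3(BJ)/def2-TZVP; the move, +0.3 kcal/mol. Its class, 51 steps computed alike, has a median of 0.0 kcal/mol for that change, with eight of ten from -0.5 kcal/mol to +0.5 kcal/mol: this step lies inside that span. A small median move, 0.0 kcal/mol: what counts on a next step of this class computed alike is the allowance, 0.5 kcal/mol around the barrier at B3LYP-D3(BJ)/def2-SVP with the median added: it held in eight of ten or more of these steps. For this step too the sum came within the allowance: 17.4 kcal/mol, 0.3 kcal/mol from its barrier at B3LYP-D3(BJ)/def2-TZVP; with nothing added the two barriers lie 0.3 kcal/mol apart; this step is itself among the 51 steps counted.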